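The structures of `Clc1cccc([N:6]=[N+:2]=[N-:4])c1.O=C(C(F)(F)F)[CH:3]=[CH2:9]>>O=C(C(F)(F)F)[C@@H:3]1[N:4]=[N:2][N:6](c2cccc(Cl)c2)[CH2:9]1` place the aryl ring, with its chlorine meta to the azide, on N6, while N2 is the central nitrogen and N4 the free terminal one. On the alkene, C9 is a bare methylene end and C3 carries the carbonyl group, whose carbon bears the trifluoromethyl group. The new bonds N6-C9 and N4-C3 form, so a ring of five atoms closes, with the aryl ring on N6 and the ketone on C3. The step drawn here, read from left to right, is a 1,3-dipolar cycloaddition of an azide to an alkene.

The forecaster reasoned that the acyl group and the trifluoromethyl group behind it made the alkene strongly electron-poor. It expected the electronic gap to the azide to lower the barrier relative to an unactivated alkene. The forecaster judged the s-cis path favorable because conjugation of the carbonyl group with the double bond would be kept. For the overall change, the forecaster reasoned that two new single bonds would replace an alkene pi bond and a nitrogen-nitrogen pi bond. It expected ring formation to be strongly downhill despite the lost stabilization of the azide and some lost conjugation of the ketone.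

What follows is electronic energy at ωB97M-V/def2-TZVP on geometries from B3LYP-D3(BJ)/def2-SVP in the gas phase, with each barrier counted from the separated molecules, wherever nothing else is named. The calculation places the saddle point at a 14.5 kcal/mol barrier above the separated molecules, in electronic energy at ωB97M-V/def2-TZVP//B3LYP-D3(BJ)/def2-SVP in the gas phase. As for the height of this climb, the blind forecast of 15.0 kcal/mol for the barrier in electronic energy above the separated molecules at ωB97M-V/def2-TZVP//B3LYP-D3(BJ)/def2-SVP in the gas phase turned out 0.5 kcal/mol too high, which counts as a hit.

Zero-point energy is the vibrational energy that every molecule retains in its lowest vibrational level. With that term included, the climb comes out as a 15.6 kcal/mol barrier above the separated molecules, in electronic energy with zero-point energy at ωB97M-V/def2-TZVP//B3LYP-D3(BJ)/def2-SVP in the gas phase. The next kind of energy is enthalpy, which brings a 15.2 kcal/mol barrier above the separated molecules, in enthalpy at ωB97M-V/def2-TZVP//B3LYP-D3(BJ)/def2-SVP in the gas phase. Passing to free energy, the harmonic treatment yields a 28.0 kcal/mol barrier above the separated molecules, in free energy (harmonic, 1 atm) at ωB97M-V/def2-TZVP//B3LYP-D3(BJ)/def2-SVP in the gas phase. The barrier, counted from the separated molecules, rises by 13.5 kcal/mol when free energy (harmonic, 1 atm) takes the place of electronic energy at B3LYP-D3(BJ)/def2-SVP in the gas phase. Treating the low modes after Grimme leads to a 29.7 kcal/mol barrier above the separated molecules, in free energy (low modes after Grimme, 1 atm) at ωB97M-V/def2-TZVP//B3LYP-D3(BJ)/def2-SVP in the gas phase. The standard state is the remaining setting, and its change leaves a 26.1 kcal/mol barrier above the separated molecules, in free energy (harmonic, 1 M) at ωB97M-V/def2-TZVP//B3LYP-D3(BJ)/def2-SVP in the gas phase. The Grimme treatment at that standard state has a 27.8 kcal/mol barrier above the separated molecules, in free energy (low modes after Grimme, 1 M) at ωB97M-V/def2-TZVP//B3LYP-D3(BJ)/def2-SVP in the gas phase.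

The step ends in a reaction energy that comes to -22.2 kcal/mol between the minima at the two ends of the path, in electronic energy at ωB97M-V/def2-TZVP//B3LYP-D3(BJ)/def2-SVP in the gas phase. The geometry method reports a reaction energy that comes to -17.9 kcal/mol between the minima at the two ends of the path, in electronic energy at B3LYP-D3(BJ)/def2-SVP in the gas phase. The separated species show a reaction energy that comes to -27.0 kcal/mol between the separate, relaxed molecules of the two sides, in electronic energy at ωB97M-V/def2-TZVP//B3LYP-D3(BJ)/def2-SVP in the gas phase. The blind forecast of -33.0 kcal/mol for the reaction energy in electronic energy between the separate, relaxed molecules of the two sides at ωB97M-V/def2-TZVP//B3LYP-D3(BJ)/def2-SVP in the gas phase turned out 6.0 kcal/mol too low.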